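Student: I have the barrier of this ring opening from two kinds of calculation; how do the two compare, and what do I allow for on a next step of its class?

Tutor: Begin with the drawing, `CC1=[N:6][CH2:1][CH2:9]O1>>CC(O[CH3:9])=[N+:6]=[CH-:1]`. The reacting carbons C1 and C9 are neighbouring methylene carbons in the ring of the reactant. C1 bears two hydrogens, H1 among them, and is bonded to N6. C9 bears two hydrogens as well and is bonded to the ring oxygen. N6 is double-bonded to the ring carbon that carries the methyl group, and that same carbon closes the ring through the oxygen. The bonds that change in this step: a carbon-hydrogen bond forms, a carbon-carbon bond breaks, a carbon-hydrogen bond breaks and a carbon-nitrogen single bond becomes a double bond; the members of its class, steps that start from one molecule, drawn from two public data sets and recomputed here, share this pattern. Membership goes by the changing bonds and by which of them share an atom, not by what else the molecule bears; the largest member has 10 non-hydrogen atoms.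

Now put labels on those changes. H1 is the atom that changes partners: C1-H1 breaks and C9-H1 forms. C1-C9 breaks in the same step, and the ring opens. The product is an open chain in which C9 is the carbon of a methoxy group, with three hydrogens. N6-C1 rises to a double bond, which places N6 between two double bonds with a formal positive charge. C1 is now a terminal carbon with one hydrogen and a formal negative charge.

The geometries come from B3LYP-D3(BJ)/def2-SVP; the barriers, electronic energies in the gas phase, count from the minimum at the reactant end of the path. The barrier of this step: 85.4 kcal/mol at M06-2X/def2-TZVP; 86.6 kcal/mol at ωB97M-V/def2-TZVP; the move, +1.2 kcal/mol. Among the 94 steps of its class computed alike the median move is -0.3 kcal/mol; between -1.1 kcal/mol and +1.1 kcal/mol lie eight of ten: this step lies over the upper end of that span. A small median move, -0.3 kcal/mol: the allowance is what to mind; take the barrier at M06-2X/def2-TZVP of a next step computed alike and add the median of its class; the barrier at ωB97M-V/def2-TZVP should lie within 1.4 kcal/mol of that: it held in eight of ten or more of these steps. Taken as it is, this step's barrier at M06-2X/def2-TZVP misses the one at ωB97M-V/def2-TZVP by 1.2 kcal/mol; with the median added it reads 85.1 kcal/mol and misses by 1.5 kcal/mol: outside the allowance; for this one step adding the median widens the miss. This step belongs to the 94 steps counted.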